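`c1ccc([C:6]#[N+:5][S-:4])cc1.FC(F)(F)C[C:1]#[CH:3]>>FC(F)(F)C[c:1]1[c:6](-c2ccccc2)[n:5][s:4][cH:3]1`

`c1ccc([C:6]#[N+:5][S-:4])cc1.c1cncc(C[C:1]#[CH:3])c1>>c1ccc(-[c:6]2[n:5][s:4][cH:3][c:1]2Cc2cccnc2)cc1`

As drawn, from left to right, either reaction is a 1,3-dipolar cycloaddition of a nitrile sulfide to an alkyne.

The trifluoromethyl member and the 3-pyridyl member start from one and the same dipole, benzonitrile sulfide, and each pairs it with a terminal alkyne. In the dipole a phenyl ring sits on C6, C6 is drawn with a triple bond to N5, and N5 carries S4. The formal positive charge stands on N5 and the formal negative charge on S4. In each alkyne, C3 is the end carbon and bears the hydrogen, while C1 is the inner carbon and bears a methylene group. Two bonds form, C6-C1 and S4-C3, so the carbon end of the dipole joins the inner alkyne carbon and the sulfur end joins the terminal one. No bond breaks as drawn; C6-N5 and C1-C3, both drawn triple at the start, become bonds of the new ring. The one change lies on the methylene group: the trifluoromethyl member has a trifluoromethyl group there, and the 3-pyridyl member has a 3-pyridyl group. That group stands further off from the reacting atoms, with the methylene carbon between it and C1. Each product is an isothiazole. Its ring has five atoms: one sulfur, one nitrogen and three carbons. In that ring C6 keeps the phenyl ring, C1 keeps the methylene group with its substituent, and C3 keeps its hydrogen.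

The two barriers have the same kind of zero: the separated molecules; the kind of energy and the medium stay the same throughout: electronic energy, in the gas phase; no lower barrier is named where the two lie within 1.0 kcal/mol; the energies at both levels rest on the geometries optimised at B3LYP-D3(BJ)/def2-SVP.

For the trifluoromethyl member the barrier at B3LYP/def2-SVP is 16.0 kcal/mol, for the 3-pyridyl member it is 19.4 kcal/mol; the gap is 3.4 kcal/mol, and the lower barrier is the trifluoromethyl member's.

At B3LYP-D3(BJ)/def2-SVP the calculation gives 7.5 kcal/mol for the trifluoromethyl member and 4.4 kcal/mol for the 3-pyridyl member; the gap is 3.1 kcal/mol, and the lower barrier is the 3-pyridyl member's.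

The barriers move by -8.5 kcal/mol for the trifluoromethyl member and by -15.0 kcal/mol for the 3-pyridyl member between B3LYP/def2-SVP and B3LYP-D3(BJ)/def2-SVP; the gap between the two, counted as the 3-pyridyl member's barrier less the trifluoromethyl member's, changes from +3.4 kcal/mol to -3.1 kcal/mol, by 6.5 kcal/mol.

Over 383 counted pairs, made of 291 reactions of this class, a single barrier moves by a median of 7.9 kcal/mol, the gap of a pair by a median of 0.3 kcal/mol, signs left aside; eight of ten gaps stay within 1.2 kcal/mol; of the 148 pairs whose gap is called at B3LYP/def2-SVP, the order at B3LYP-D3(BJ)/def2-SVP is the same in 94, the reverse in 15 and too close to call in 39; the class's count takes in this pair too.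

If a further pair of this class is in question, the gap at B3LYP-D3(BJ)/def2-SVP is usually found within 1.2 kcal/mol of the gap at B3LYP/def2-SVP; against a gap's 0.3 kcal/mol, a barrier's own median move is 7.9 kcal/mol: twice as much or more; these numbers are on the change of level alone, not on how true either level is.

Worked on this pair: a move of 6.5 kcal/mol, beyond the allowance of 1.2 kcal/mol; the order of the two turns round, from the trifluoromethyl member as the lower at B3LYP/def2-SVP to the 3-pyridyl member at B3LYP-D3(BJ)/def2-SVP.

How often such an estimate holds was counted on some computed cases of the class; for further cases it may hold less often.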